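Student: Which bonds have to be made and broken in `C[c:9]1[n:7][n:8](-c2ccc(Cl)cc2)[c:2](=O)[o:6]1>>C[C:9]#[N+:7][N-:8]c1ccc(Cl)cc1.O=[C:2]=[O:6]`, and how high is the barrier?

Tutor: Two bonds have to be broken, C9-O6 and N8-C2, and the bonds to be made lie between atoms that are already neighbours, C2-O6 and C9-N7. As drawn, from left to right, this step is a loss of carbon dioxide from a 1,3,4-oxadiazol-2(3H)-one to a nitrile imine.

Start with the reactant, `C[c:9]1[n:7][n:8](-c2ccc(Cl)cc2)[c:2](=O)[o:6]1`. Its five-membered ring runs C9, N7, N8, C2, O6 and closes back on C9, which gives two ring carbons, two ring nitrogens and one ring oxygen. C9 carries a methyl group and is bonded to N7 and O6. N7 has only its two ring neighbours, C9 and N8, and bears no substituent. N8 carries a para-chlorophenyl group. C2 stands between N8 and O6 and carries the carbonyl oxygen outside the ring. Each ring carbon therefore lies between a nitrogen and O6.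

Now cut the ring at the two bonds named above. That leaves two fragments, and the ring is gone. One fragment holds C2, O6 and the carbonyl oxygen, and it is `O=[C:2]=[O:6]`: C2-O6 rises to a double bond, and C2 now bears two double bonds to oxygen. The other fragment holds C9, N7 and N8, and it is `C[C:9]#[N+:7][N-:8]c1ccc(Cl)cc1`: C9-N7 is drawn as a triple bond, C9 keeps its methyl group, N7 bears a positive formal charge, and N8 bears a negative formal charge next to its para-chlorophenyl group.

Gas phase, electronic energies, barriers from the reactant at its lowest located minimum; the geometries come from B3LYP-D3(BJ)/def2-SVP. At B3LYP-D3(BJ)/def2-SVP this step's barrier is 54.1 kcal/mol, at ωB97M-V/def2-TZVP 59.8 kcal/mol: a move by +5.7 kcal/mol. Of its class 54 steps are computed alike: for them that move has a median of +5.6 kcal/mol, and eight of ten lie between +5.1 kcal/mol and +6.7 kcal/mol: this step lies inside that span. What to allow for on a next step of this class computed alike: 1.1 kcal/mol around the barrier at B3LYP-D3(BJ)/def2-SVP with the class's median added, as in eight of ten or more of these steps. This step's own sum, 59.7 kcal/mol, misses its barrier at ωB97M-V/def2-TZVP by 0.1 kcal/mol: within the allowance; taken as it is, the barrier at B3LYP-D3(BJ)/def2-SVP misses that at ωB97M-V/def2-TZVP by 5.7 kcal/mol; this step is itself among the 54 steps counted.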